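What could the forecaster see, and what could it not? It had the drawn structures, the bonds that change, the level and the medium, and it had no number from any calculation. The step as drawn is `C[C@:10](Oc1ccccc1)([N@H+:11]1CCC(CNC(=O)c2c(-c3cccc(Cl)c3)ccc(Cl)c2F)=C(F)C1)[O-:1].[O:8]=[c:9]1cccc[nH:5]1>>c1(Cl)c(F)c(C(NCC2CC[N:11](CC=2F)[C@:10]([OH:1])(C)Oc2ccccc2)=O)c(cc1)-c1cccc(Cl)c1.[n:5]1[c:9](cccc1)[OH:8]`. In kind, the step is a proton relay via 2-pyridone which converts a zwitterionic tetrahedral adduct into the neutral one.

What can be read off the drawing? On the left, C10 carries O1 with a formal negative charge and N11 with a formal positive charge, and H11 sits on N11. The pyridone has H5 on N5 and O8 on C9. On the right, the former H5 sits on O1 and the former H11 on O8. Two bonds form, O1-H5 and H11-O8, and two break, N11-H11 and N5-H5.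

What may one infer from this alone? The forecaster reasoned that a charge-separated adduct in the gas phase would be very unstable next to the neutral product. It argued that cancelling the charges should drive the step strongly downhill, even after paying for the shuttle's change of tautomer. It judged that the alkoxide should have pulled H5 well away from N5 in the reactant, and that little intrinsic resistance would remain. From that reasoning the forecaster inferred a figure for the barrier.

For the lengths, the forecaster reasoned that the strongly basic alkoxide would take H5 mostly first, and that this would build negative charge on O8 to pull on H11. It thought the ammonium proton acidic and N11 weakened in basicity by the phenoxy-bearing carbon and the vinylic fluorine. It argued that so exothermic a step should have an early transition state for H11. It expected H11 to sit closer to N11, with N11-H11 stretched moderately and H11-O8 short yet not covalent.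

What stands behind any number that answers this? The source of the energies and structures is OrbMol v2, which is a neural network potential. Barriers count from the reactant-side minimum, in gas-phase electronic energy; in that minimum the molecules form a single complex.

What has to be known first is the balance between the two sides. The step has a reaction energy of -4.7 kcal/mol between the path's two minima, the products staying together as one complex. And how high is the climb? The reactants face a barrier of 4.4 kcal/mol. The blind forecast of 3.0 kcal/mol for the barrier lies 1.4 kcal/mol under the calculated value. A single conformer and arrangement of the partners was followed, and a lower one may exist.

Then the geometry, beginning with H5, the hydrogen that sits on N5 in the reactant and on O1 in the product. The reactant has N5-H5 of length 1.04 Å in the path's first minimum, and the saddle point has N5-H5 of length 1.33 Å at the saddle. In the reactant, H5 thus sits closer to N5 than the forecaster expected. On the receiving side, the saddle point shows O1-H5 measuring 1.17 Å in the transition structure, and the product shows O1-H5 of length 0.99 Å at the path's product end.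

Can the lengths be checked against a second measure? GFN2-xTB gave the Wiberg bond orders. The transition state has N5-H5 with a bond order of 0.38 in the transition state, beside O1-H5 with a bond order of 0.49. For the heavy atoms of the ring of the relay, the computation yields C10-O1 with a bond order of 1.15, N11-C10 with a bond order of 0.81 and O8-C9 with a bond order of 1.37. The hydrogen H11 shows N11-H11 with a bond order of 0.65, beside H11-O8 with a bond order of 0.23.

What remains to be known is where H11 stands in ångström. The reactant has N11-H11 of length 1.04 Å at the start of the path, and the computed saddle point has N11-H11 of length 1.12 Å at the transition state. The forecast of 1.15 Å for N11-H11 is 0.03 Å longer than the calculated value. And the contact to O8? The product has H11-O8 of length 1.00 Å at the product end, and the saddle point has an H11-O8 separation of 1.44 Å at the transition state. The forecast of 1.45 Å for H11-O8 is 0.01 Å longer than the calculated value. The potential approximates ωB97M-V with def2-TZVPD. To match DFT on steps of this kind, the energy of the saddle point was lowered by three tenths of a kcal/mol. Zero-point energy is not part of the electronic energies, while a hydrogen moves in this step.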